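Start at the reactant end of the path, and ask what is actually there. A four-membered ring stands there, with a bromine atom on one of its carbons and a phenyl group on another. The reaction as drawn is `Br[C@@H:6]1[CH2:1][C:2](c2ccccc2)=[N:3]1>>Br/[CH:6]=[N:3]/[C:2](c1ccccc1)=[CH2:1]`. The step drawn here, read from left to right, is a four-electron ring opening of a 1-azetine.

Read the labels round the ring. C6 carries the bromine atom and one hydrogen, and it is bonded to C1 and to N3. C1 is a methylene carbon between C6 and C2. C2 carries the phenyl group and is joined to N3 by the double bond of the ring. On the right-hand side the ring is gone: an open chain runs from C6 through N3 and C2 to C1, with a double bond at each end of it. The drawing therefore demands four changes. C1-C6 breaks. C1-C2 rises to a double bond, N3-C6 rises to a double bond, and C2-N3 drops to a single bond.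

A drawing settles nothing beyond that, and a careful reader has three things to ask. How high is the barrier to this step? Where on the path does the transition state stand? And do the four changes run in one stage or in several?

Those questions need a stated convention. What follows is electronic energy at B3LYP-D3(BJ)/def2-SVP in the gas phase wherever nothing else is named, with each barrier counted from the minimum at the reactant end of the path. Bond orders are Wiberg bond orders in the IAO basis.

The bond to watch is the one that breaks. What length and bond order does C1-C6 have at a point on the climb? In the calculation, at 27% of the stretch of the path in which the bonds change the electronic energy at B3LYP-D3(BJ)/def2-SVP in the gas phase is 27.1 kcal/mol above the minimum at the reactant end of the path, with C1-C6 at 1.95 Å (bond order 0.76).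

Next to look at is the saddle itself. Where does it lie? The transition state lies at 41% of the stretch of the path in which the bonds change, and judged by how far the bond changes have come, the transition state is central. And how high does it stand? The climb to it comes out as a barrier in electronic energy above the minimum at the reactant end of the path at B3LYP-D3(BJ)/def2-SVP in the gas phase that comes to 31.0 kcal/mol. Beside that stands a barrier in electronic energy above the minimum at the reactant end of the path at ωB97M-V/def2-TZVP//B3LYP-D3(BJ)/def2-SVP in the gas phase that comes to 34.3 kcal/mol.

The breaking bond deserves a check of its own. Where on the stretch has its change reached the middle? C1-C6 is half changed at 43% of the stretch of the path in which the bonds change. And do the changes come in separate runs? Along the path the bonds change in one stage.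

One more look at the molecule remains. What is left of C1-C6 where the stretch of bond change closes? At 100% of the stretch of the path in which the bonds change the electronic energy at B3LYP-D3(BJ)/def2-SVP in the gas phase is 13.0 kcal/mol above the minimum at the reactant end of the path, with C1-C6 at 2.57 Å (bond order 0.10). At 100% of that stretch the path is not yet at its end: the energy there lies 16.1 kcal/mol above the minimum at the product end of the path. The step has a reaction energy in electronic energy between the minima at the two ends of the path at B3LYP-D3(BJ)/def2-SVP in the gas phase that comes to -3.1 kcal/mol.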